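`C[Si](C)(C)[C:9]([CH:8]=[CH2:3])=[N+:4]=[N-:5]`

The starting molecule carries a trimethylsilyl group on C9. The same carbon holds the diazo unit, with N4 attached to it and N5 at the end of the chain. C9 also holds a vinyl group, with C8 attached to it and the methylene end C3 at the far side. Drawn in full, the step is `C[Si](C)(C)[C:9]([CH:8]=[CH2:3])=[N+:4]=[N-:5]>>C[Si](C)(C)[C:9]1=[CH:8][CH2:3][N:5]=[N:4]1`.

Which bonds change? C3-N5 forms between the methylene end and the terminal nitrogen, and a five-membered ring of C9, C8, C3, N5 and N4 closes. In the same step, C8-C9 rises to a double bond. C3-C8 drops to a single bond, and C9-N4 drops to a single bond. The trimethylsilyl group stays on C9. The step drawn here, read from left to right, is a 1,5-electrocyclisation of a vinyldiazo compound to a 3H-pyrazole.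

Where does the geometry come from? The saddle point and the minima on both sides were optimised at B3LYP-D3(BJ)/def2-SVP, and every other level is a single point on those structures.

How high is the barrier, and how far does the number differ from level to level? What follows is electronic energy at B3LYP-D3(BJ)/def2-SVP in the gas phase wherever nothing else is named, with each barrier counted from the reactant at its lowest located minimum.

Which way does each of the other levels shift the barrier? The two levels whose names begin as the geometry's own does come first. Going from B3LYP-D3(BJ)/def2-SVP to B3LYP/6-31G(d)//B3LYP-D3(BJ)/def2-SVP, in electronic energy in the gas phase, lowers the barrier, counted from the reactant at its lowest located minimum, by 2.2 kcal/mol, and going from B3LYP-D3(BJ)/def2-SVP to B3LYP-D3(BJ)/6-31G(d)//B3LYP-D3(BJ)/def2-SVP, in electronic energy in the gas phase, lowers the barrier, counted from the reactant at its lowest located minimum, by 2.4 kcal/mol.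

Two further levels share one name between them. Going from B3LYP-D3(BJ)/def2-SVP to M06-2X/6-31G(d)//B3LYP-D3(BJ)/def2-SVP, in electronic energy in the gas phase, raises the barrier, counted from the reactant at its lowest located minimum, by 1.1 kcal/mol, and going from B3LYP-D3(BJ)/def2-SVP to M06-2X/def2-TZVP//B3LYP-D3(BJ)/def2-SVP, in electronic energy in the gas phase, raises the barrier, counted from the reactant at its lowest located minimum, by 3.3 kcal/mol.

One level remains, and it carries the basis set of the geometry's own level. Going from B3LYP-D3(BJ)/def2-SVP to ωB97X-D/def2-SVP//B3LYP-D3(BJ)/def2-SVP, in electronic energy in the gas phase, raises the barrier, counted from the reactant at its lowest located minimum, by 1.6 kcal/mol.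

What, then, are the barriers themselves? Keeping the structures of the saddle point and of the minima on both sides as B3LYP-D3(BJ)/def2-SVP gave them, the barrier in electronic energy above the reactant at its lowest located minimum in the gas phase is 29.0 kcal/mol at B3LYP-D3(BJ)/def2-SVP, 26.8 kcal/mol at B3LYP/6-31G(d), 26.6 kcal/mol at B3LYP-D3(BJ)/6-31G(d), 30.1 kcal/mol at M06-2X/6-31G(d), 32.3 kcal/mol at M06-2X/def2-TZVP and 30.6 kcal/mol at ωB97X-D/def2-SVP.

And what separates the open chain from the closed ring in energy? The calculation assigns the step a -1.8 kcal/mol reaction energy in electronic energy between the separate, relaxed molecules of the two sides at B3LYP-D3(BJ)/def2-SVP in the gas phase. The single points come in the same order as before, and the opening pair gives a -6.3 kcal/mol reaction energy in electronic energy between the separate, relaxed molecules of the two sides at B3LYP/6-31G(d)//B3LYP-D3(BJ)/def2-SVP in the gas phase and a -5.9 kcal/mol reaction energy in electronic energy between the separate, relaxed molecules of the two sides at B3LYP-D3(BJ)/6-31G(d)//B3LYP-D3(BJ)/def2-SVP in the gas phase. The next pair gives a -9.1 kcal/mol reaction energy in electronic energy between the separate, relaxed molecules of the two sides at M06-2X/6-31G(d)//B3LYP-D3(BJ)/def2-SVP in the gas phase and a -5.3 kcal/mol reaction energy in electronic energy between the separate, relaxed molecules of the two sides at M06-2X/def2-TZVP//B3LYP-D3(BJ)/def2-SVP in the gas phase. The remaining level gives a -7.1 kcal/mol reaction energy in electronic energy between the separate, relaxed molecules of the two sides at ωB97X-D/def2-SVP//B3LYP-D3(BJ)/def2-SVP in the gas phase.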